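How far along its path does the saddle point of the step `CC[n:3]1[n:2][c:9](-c2ccc([N+](=O)[O-])cc2)[o:1][c:5]1=O>>CC[N-:3][N+:2]#[C:9]c1ccc([N+](=O)[O-])cc1.O=[C:5]=[O:1]` lie, and where does that place this step among its like?

Read from the structures as drawn, the groups at the reacting atoms are these. N3 bears an ethyl group and is bonded to N2 and to C5. C5 bears the exocyclic carbonyl oxygen and stands between N3 and O1. C9 bears a phenyl ring with a nitro group at the para position, and it stands between N2 and O1. N2 and O1 bear no substituent: each is bonded to its two ring neighbours alone. The reactant is a five-membered ring of two nitrogen atoms, two carbon atoms and one oxygen atom. On the right of the arrow stand two molecules, `CC[N-][N+]#Cc1ccc([N+](=O)[O-])cc1` and `O=C=O`.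

As drawn, from left to right, this step is a loss of carbon dioxide from a 1,3,4-oxadiazol-2(3H)-one to a nitrile imine.

Two ring bonds break in this step: C9-O1 and N3-C5. Between them they cut the ring into two pieces. One piece holds C5, O1 and the carbonyl oxygen. O1 stays on C5, and C5-O1 rises to a double bond, so C5 ends with two doubly bonded oxygen atoms in carbon dioxide. The other piece holds the chain of C9, N2 and N3. C9 keeps its nitrophenyl group, and N3 keeps its ethyl group. C9-N2, drawn double in the ring, is drawn triple in `CC[N-:3][N+:2]#[C:9]c1ccc([N+](=O)[O-])cc1`. In that drawing N2 carries a formal positive charge and N3 a formal negative charge, while the reactant shows neither charge on these two atoms. The nitro group is drawn alike on both sides of the arrow, with its own pair of formal charges, and the phenyl ring and the ethyl group are drawn alike as well. Every bond that breaks therefore lies in the ring, and the groups named above ride along on C9 and N3.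

At B3LYP-D3(BJ)/def2-SVP in the gas phase: electronic energies, counted from the minimum at the reactant end of the path; a bond's progress is the share made of its change in Wiberg bond order between the path's two ends.

55.7 kcal/mol up to the saddle point, +42.1 kcal/mol from end to end of the path.

The saddle point has C9-O1 at 2.45 Å (bond order 0.12) and N3-C5 at 1.68 Å (bond order 0.59).

69%: so far, on the mean, the two breaking bonds have come at the saddle point; over 98 steps of the class, computed alike, the median is 69%, and the middle eight tenths run from 68% to 70%: this step lies at that median.

Halved at the median of their reaction energies, +38.4 kcal/mol, these steps show a median of 70% at the saddle points of the less uphill half and of 68% in the other half: 2 points apart, the less uphill half the further along, but step by step the tie is weak (a correlation of -0.44 between reaction energy and progress; short of -0.50): in this class the two halves do not part clearly; this step is of the more uphill half.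

Its class beside two others computed alike, in the order of their median reaction energies; each gives that median and the median of how far the bonds have come at the saddle points: 263 steps of the kind a 1,3-dipolar cycloaddition of an azomethine ylide to an alkene: -43.1 kcal/mol, 26%; 101 steps of the kind a ring closure of an N-acyl nitrile imine to a 1,3,4-oxadiazole: -31.7 kcal/mol, 16%; this step's own class, 98 steps: +38.4 kcal/mol, 69%.

In 99 of every 100 steps of this step's class the bond that stands in C9-O1's place is further along at the saddle point than the one in N3-C5's, in 0 the other way round; in 1 the two are level or no call can be made; in this step C9-O1 is the further along.

Eight of ten or more of the steps of this step's class keep within one point of its median; allow for as much on a next step of the class. At the more reliable ωB97M-V/def2-TZVP the median reaction energy for the 1,3-dipolar cycloaddition of an azomethine ylide to an alkene would be about -52 kcal/mol in place of -43.1 kcal/mol. At ωB97M-V/def2-TZVP the median reaction energy for the ring closure of an N-acyl nitrile imine to a 1,3,4-oxadiazole would be about -41 kcal/mol in place of -31.7 kcal/mol.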